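Bonds to make and break, by label: in `C1C[N+:1]([O-:7])=[CH:2]C1.C/[CH:8]=[N:6]/C>>C[C@H:8]1[C@@H:2]2CCC[N:1]2[O:7][N:6]1C` the new ones are C2-C8 and O7-N6. The step drawn here, read from left to right, is a 1,3-dipolar cycloaddition of a nitrone to an imine. This way round is one of two ways in which these two partners could add; calculation alone does not settle which way such partners take in an experiment.

The nitrone is a five-membered ring of N1, C2 and three methylene carbons. N1 carries the formal plus charge and is double-bonded to C2, and O7 hangs off N1 with the formal minus charge. C2 has one hydrogen and a ring methylene besides. The imine is an open-chain molecule: C8 carries one hydrogen and a methyl group, and N6 carries a methyl group. C2-C8 forms between the carbon ends of the two double bonds, and O7-N6 forms between the nitrone oxygen and the imine nitrogen. Nothing gets cut outright in the drawing: C2-N1 drops to a single bond, and C8-N6 drops to a single bond. The product is one neutral bicycle with no formal charges. Its new five-membered ring runs C8, C2, N1, O7, N6, fused to the original ring at N1 and C2. O7 stands between N1 and N6. C2 and C8 are stereocentres in the product, each drawn with a defined configuration.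

The comparison is of electronic energies in the gas phase; a reaction energy is the difference between the separate, relaxed molecules of the two sides; both levels are run on one set of geometries, from B3LYP-D3(BJ)/def2-SVP. From B3LYP/def2-SVP to B3LYP-D3(BJ)/def2-SVP this step's reaction energy goes from 14.1 kcal/mol to 6.1 kcal/mol: the reaction energy shifts by -8.0 kcal/mol. For this class (73 counted steps), shifts run from -8.5 kcal/mol to -6.2 kcal/mol in eight cases of ten, with a median of -7.5 kcal/mol; not among those counted, this step lies inside that span. For a further step in this class, its reaction energy at B3LYP/def2-SVP less 7.5 kcal/mol stands for the one at B3LYP-D3(BJ)/def2-SVP, allowing 1.3 kcal/mol, as far as that span reaches from the median; it is the shift's spread that the margin measures: how near either level comes to the true value is another matter. On this step: 14.1 kcal/mol less 7.5 kcal/mol gives 6.6 kcal/mol; the calculation at B3LYP-D3(BJ)/def2-SVP has 6.1 kcal/mol, 0.5 kcal/mol away, inside the margin.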